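Question: for the ring closure `O[C:4]1=[N:2]N[CH:3]=[CH:5]C1>>O[C:4]12C[CH:5]1[CH:3]1N[N:2]21`, what would a reader of the structures alone forecast for the barrier, for the lengths of the two new bonds and for the look of the transition state, and what does the calculation give?

The forecaster's first thought was that two new sigma bonds would have to close at once across a six-membered ring. The drawn reactant `O[C:4]1=[N:2]N[CH:3]=[CH:5]C1` carries a carbon-nitrogen double bond and a carbon-carbon double bond on opposite sides of that ring. In the product `O[C:4]12C[CH:5]1[CH:3]1N[N:2]12` the bond C4-C5 forms and the bond C3-N2 forms. C4-N2 drops to a single bond, and C3-C5 drops to a single bond. The four reacting atoms then make up a four-membered ring. The methylene carbon bridges one edge of it as part of a three-membered ring, and the amine nitrogen bridges the opposite edge as part of a second three-membered ring.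

The forecaster reasoned that a thermal closure of two double bonds into a four-membered ring is a forbidden process. It reasoned that the product, with two three-membered rings fused onto a four-membered one and a nitrogen-nitrogen bond inside one of them, should lie very high above the reactant. From that thermochemistry the forecaster inferred that the transition state would look like the product, and that both new bonds would already be rather short there. The forecaster thought that the hydroxyl group on C4 would give the carbon-nitrogen double bond some polarity, but it expected the unevenness of the two closures to stay limited. It expected the new carbon-nitrogen contact to be the shorter of the two at the saddle point, since it judged the attack of nitrogen on the enamine carbon to be the more advanced event. For the barrier the forecaster argued that the forbidden character and the cost of building the small rings should push the value well beyond that of an ordinary pericyclic step.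

Now the calculation, beginning with geometry. The reacting atoms form a ring of four atoms at the transition state, and the path has a single stage. The saddle point shows 2.05 Å for C4-C5 and 1.66 Å for C3-N2 at the transition state. For reference, the calculation gives a C4-C5 distance of 1.52 Å at the product end of the path and a C3-N2 distance of 1.45 Å.

How far have the bonds changed at that point? A word on definitions is needed: bond orders are Wiberg bond orders in the IAO basis and charges are IAO charges, at B3LYP-D3(BJ)/def2-SVP. By this count, C4-C5 has made 33% of its change in bond order at the transition state, and C3-N2 has made 61% of its change in bond order. In both length and bond order, the two closures are more uneven than the forecaster expected. On the average of the pair, the two forming bonds have made 47% of their change in bond order on average. The two former double bonds are described by a bond order of 1.11 for C3-C5 and a bond order of 1.07 for C4-N2. The charges on the reacting carbons of the alkene part can be followed as well: the calculation gives -0.23 e on C5 at the reactant end of the path and -0.06 e on C3. At the saddle point it gives -0.43 e on C5 at the transition state and 0.14 e on C3.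

The energies come next, and their convention is stated once: what follows is electronic energy at M06-2X/def2-TZVP on geometries from B3LYP-D3(BJ)/def2-SVP in the gas phase wherever nothing else is named, with each barrier counted from the minimum at the reactant end of the path. The calculation gives a barrier of 101.2 kcal/mol in electronic energy above the minimum at the reactant end of the path at M06-2X/def2-TZVP//B3LYP-D3(BJ)/def2-SVP in the gas phase. For the step as a whole it gives a reaction energy of 71.5 kcal/mol in electronic energy between the minima at the two ends of the path at M06-2X/def2-TZVP//B3LYP-D3(BJ)/def2-SVP in the gas phase.

The verdicts follow, item by item. On the carbon-carbon contact, the blind forecast of 2.08 Å for C4-C5 at the transition state came out 0.03 Å too long, which counts as a hit. On the carbon-nitrogen contact, the forecast of 1.92 Å for C3-N2 came out 0.26 Å too long. On the place of the saddle point along the path, the blind forecast that the transition state would be late does not hold: the transition state is central. On the height of the climb, the blind forecast of 74.0 kcal/mol for the barrier in electronic energy above the minimum at the reactant end of the path at M06-2X/def2-TZVP//B3LYP-D3(BJ)/def2-SVP in the gas phase came out 27.2 kcal/mol too low.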